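The starting molecule is `COC(=O)N(N)O`, with labels `N[N:9](O)[C:4](=O)[O:2][CH3:3]`. The nitrogen N9 carries three things: an amino group, a hydroxyl group and the carbonyl carbon C4. That carbon has a doubly bonded oxygen and the single-bonded oxygen O2, and O2 bears the methyl carbon C3. The products are `CN(N)O` and `O=C=O`.

Which bonds have to change? The methyl group moves from oxygen to nitrogen: C3-O2 breaks and C3-N9 forms. The bond N9-C4 breaks as well, and C4 and O2 leave in carbon dioxide. The four reacting atoms C3, O2, C4 and N9 form a ring of four atoms at the transition state.

What would one expect from the structures alone? The forecaster reasoned that a methyl shift across so small a ring should be costly, since the nitrogen would have to reach the methyl carbon from almost the same side as the leaving oxygen. It reasoned that the neighbouring amino and hydroxyl groups and the release of carbon dioxide would only trim this cost. The forecaster expected C3-O2 to change before C3-N9, since the methyl carbon would have to come away from oxygen and flatten before nitrogen could bond to it. The transition state was expected to be central, with the methyl group partly bonded to both heteroatoms. The forecaster pictured one continuous stage through a single saddle point.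

Two conventions are needed before the path is followed. For the energies, the level is B3LYP-D3(BJ)/def2-SVP in the gas phase and the energies are given in electronic energy, unless something else is named; a barrier is counted from the minimum at the reactant end of the path. For the bonds, bond orders are Wiberg bond orders in the IAO basis and charges are IAO charges.

Where do the atoms stand near the top of the path? The thing to look at is the methyl carbon between its two partners, and the link from nitrogen to the carbonyl carbon beside it: at 25% of the stretch of the path in which the bonds change the electronic energy at B3LYP-D3(BJ)/def2-SVP in the gas phase is 56.2 kcal/mol above the minimum at the reactant end of the path, with C3-N9 at 2.16 Å (bond order 0.32), C3-O2 at 2.01 Å (0.48), N9-C4 at 1.51 Å (0.81).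

Where is the saddle point itself? In the calculation the transition state comes at 29% of the stretch of the path in which the bonds change. On its position: the blind forecast that the transition state would be central holds: judged by how far the bond changes have come, the transition state is central.

How high is the top? The path's own level gives a barrier in electronic energy above the minimum at the reactant end of the path at B3LYP-D3(BJ)/def2-SVP in the gas phase that comes to 57.1 kcal/mol. The second level, on the same geometries, yields a barrier in electronic energy above the minimum at the reactant end of the path at ωB97M-V/def2-TZVP//B3LYP-D3(BJ)/def2-SVP in the gas phase that comes to 59.3 kcal/mol. The blind forecast of 50.0 kcal/mol for the barrier in electronic energy above the minimum at the reactant end of the path at B3LYP-D3(BJ)/def2-SVP in the gas phase was 7.1 kcal/mol too low.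

Do the bonds change one after the other? For the two bonds that break, along the path C3-O2 changes before N9-C4. The markers behind this are that C3-O2 reaches half of its change at 25% of the stretch of the path in which the bonds change, and that N9-C4 reaches half of its change at 62% of that stretch. For the new bond to nitrogen, C3-N9 reaches half of its change at 33% of that stretch. As to the methyl carbon's two bonds, the blind forecast that C3-O2 would change before C3-N9 along the path has the numbers leaning in its favour: they put C3-O2 ahead, though not by enough on every measure for a firm call.

How many stages does the path have? The forecast that the path would run in one stage holds: the path has a single stage.

What remains to look at is the product end, where the methyl group sits on nitrogen and the carbon dioxide fragment is parting from N9: at 99% of the stretch of the path in which the bonds change the electronic energy at B3LYP-D3(BJ)/def2-SVP in the gas phase is 17.7 kcal/mol below the minimum at the reactant end of the path, with C3-N9 at 1.45 Å (bond order 1.00), C3-O2 at 2.97 Å (0.00), N9-C4 at 2.19 Å (0.17).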